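For the step `C[N:3]=[N+:5]=[N-:2].COC(OC)[C:7]#[C:1]C>>COC(OC)[c:7]1[n:2][n:5][n:3](C)[c:1]1C`, how high is the barrier at each of three levels of theory on a shared set of optimised geometries, and how far does the number differ from level to level?

Two bonds have to be made, N3-C1 and N2-C7, and none of the drawn bonds has to break outright. N3 carries the methyl group of the azide, N5 is its central atom and N2 its terminal atom. C1 carries a methyl group, and C7 carries the carbon with two methoxy groups. The new bonds join the two ends of the nitrogen chain to the two alkyne carbons, so the product holds a five-membered ring of C7, N2, N5, N3 and C1. The bonds N3-N5, N5-N2 and C1-C7 all remain as bonds of that ring.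

As drawn, from left to right, this step is a 1,3-dipolar cycloaddition of an azide to an alkyne.

At the saddle point the reacting atoms form a ring of five atoms. This saddle point and the minima on both sides were optimised at B3LYP-D3(BJ)/def2-SVP. The two other levels, B3LYP-D3(BJ)/def2-TZVP and M06-2X/6-311+G(d,p), are single points on those geometries. What does each of these levels do to the barrier? And what reaction energy does each level assign to the two sides?

What follows is electronic energy at B3LYP-D3(BJ)/def2-SVP in the gas phase, with each barrier counted from the separated molecules, wherever nothing else is named.

Take first the level that keeps the functional of the geometry's own level and has another basis set. Here, going from B3LYP-D3(BJ)/def2-SVP to B3LYP-D3(BJ)/def2-TZVP//B3LYP-D3(BJ)/def2-SVP, in electronic energy in the gas phase, raises the barrier, counted from the separated molecules, by 3.9 kcal/mol. The remaining level differs in both functional and basis set. For this one, going from B3LYP-D3(BJ)/def2-SVP to M06-2X/6-311+G(d,p)//B3LYP-D3(BJ)/def2-SVP, in electronic energy in the gas phase, raises the barrier, counted from the separated molecules, by 5.6 kcal/mol.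

Now the barriers themselves, in the same order of levels.

On the geometries optimised at B3LYP-D3(BJ)/def2-SVP, the saddle point's and those of the minima on both sides, the barrier in electronic energy above the separated molecules in the gas phase comes to 14.6 kcal/mol at B3LYP-D3(BJ)/def2-SVP, 18.5 kcal/mol at B3LYP-D3(BJ)/def2-TZVP and 20.2 kcal/mol at M06-2X/6-311+G(d,p).

The remaining question concerns the two ends of the path, the separate molecules `CN=[N+]=[N-]` and `CC#CC(OC)OC` on one side and `COC(OC)c1nnn(C)c1C` on the other. Starting again from the geometry's own level, the calculation finds a -77.1 kcal/mol reaction energy in electronic energy between the separate, relaxed molecules of the two sides at B3LYP-D3(BJ)/def2-SVP in the gas phase. Next in the order comes a -68.5 kcal/mol reaction energy in electronic energy between the separate, relaxed molecules of the two sides at B3LYP-D3(BJ)/def2-TZVP//B3LYP-D3(BJ)/def2-SVP in the gas phase. The last entry is a -77.0 kcal/mol reaction energy in electronic energy between the separate, relaxed molecules of the two sides at M06-2X/6-311+G(d,p)//B3LYP-D3(BJ)/def2-SVP in the gas phase.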